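Two bonds have to be made in `O=c1o[cH:1][cH:8][cH:5][c:7]1Cl.c1csc([C:3]#[CH:4])c1>>O=C1O[C@H:1]2[CH:8]=[CH:5][C@:7]1(Cl)[CH:4]=[C:3]2c1cccs1`: C7-C4 and C1-C3. As drawn, from left to right, this step is a Diels-Alder reaction of a 2-pyrone with an alkyne. Nothing has to be broken outright: the link through the ring oxygen and the carbonyl carbon stays in place, and the remaining changes are changes of bond order. The pyrone `O=c1o[cH:1][cH:8][cH:5][c:7]1Cl` is a six-membered unsaturated lactone ring. Its ring oxygen is bonded to the carbonyl carbon and to C1, and a chain of four carbons, C1, C8, C5 and C7, runs from there back to the carbonyl carbon. C1 carries a hydrogen and the ring oxygen; C8 and C5 each carry a hydrogen; C7, at the other end of the chain, carries chlorine and the carbonyl carbon. The alkyne `[CH:4]#[C:3]c1cccs1` is terminal: C4 carries a hydrogen, and C3 carries a five-membered thiophene ring, attached through a ring carbon next to sulfur. The two ends of the chain meet the two ends of the alkyne, C7 with C4 and C1 with C3. Within the chain, C7-C5 drops to a single bond, C5-C8 rises to a double bond and C8-C1 drops to a single bond. C4-C3 drops to a double bond. New in the product `O=C1O[C@H:1]2[CH:8]=[CH:5][C@:7]1(Cl)[CH:4]=[C:3]2c1cccs1` is a six-membered carbocycle of C1, C8, C5, C7, C4 and C3, bridged across C1 and C7 by the lactone link. C1 and C7 are now saturated bridgehead carbons, C1 still with its hydrogen and C7 with its chlorine. Gas phase, electronic energies, barriers from the separated molecules; the geometries come from B3LYP-D3(BJ)/def2-SVP. At B3LYP/def2-SVP this step's barrier is 28.5 kcal/mol, at B3LYP-D3(BJ)/def2-SVP 18.2 kcal/mol: a move by -10.3 kcal/mol. The class's own record, 163 steps computed alike: a median move of -9.9 kcal/mol, eight of ten from -11.0 kcal/mol to -8.7 kcal/mol: this step lies inside that span. The barrier at B3LYP/def2-SVP with the class's median added came within 1.2 kcal/mol of the barrier at B3LYP-D3(BJ)/def2-SVP in eight of ten or more of these steps: allow for as much on a next step of the class. For this step the sum is 18.6 kcal/mol and the barrier at B3LYP-D3(BJ)/def2-SVP 18.2 kcal/mol: 0.4 kcal/mol apart, within the allowance; with nothing added the two barriers lie 10.3 kcal/mol apart; this step is one of the 163 steps counted.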